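`C1[C@@H]2N3[C@H]1[C@@H:8]3[C@@H:4]2[OH:9]`

The ring in which the bonds change has four atoms at the saddle point, H9, O9, C4 and C8, and they belong to the reaction `C1[C@@H]2N3[C@H]1[C@@H:8]3[C@@H:4]2[OH:9]>>C1[C@@H]([CH:4]=[O:9])N2[C@H]1[CH2:8]2`.

A class here gathers steps in which the same bonds change; in this step a carbon-hydrogen bond forms, a carbon-carbon bond breaks, a hydrogen-oxygen bond breaks and a carbon-oxygen single bond becomes a double bond; its fellow members are steps that start from one molecule, from two public data sets, recomputed here. Of a structure only the changing bonds, and which of them have an atom in common, decide on membership; 10 non-hydrogen atoms is the largest member's size.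

What is the reactant? It is `[OH:9][C@H:4]1[C@H:8]2[C@H]3C[C@@H]1N23`, a tricyclic skeleton of six ring atoms, five carbons and one nitrogen, carrying one hydroxyl group. The nitrogen is bonded to three ring carbons and bears no hydrogen. The drawing holds a three-membered ring of the nitrogen, C8 and a methine carbon, a four-membered ring of the nitrogen, C8, C4 and a second methine carbon, and a further four-membered ring that joins both methine carbons through the nitrogen and a methylene carbon.

What sits at the reacting atoms? C4 bears O9, one hydrogen, C8 and the second methine carbon. C8 bears one hydrogen, the nitrogen, C4 and the first methine carbon. O9 bears C4 and H9.

Which bonds change? O9-H9 breaks and C8-H9 forms. C4-C8 breaks, and the four-membered ring that holds both of these carbons opens. O9-C4 rises to a double bond.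

What is new in the product, `[O:9]=[CH:4][C@@H]1C[C@@H]2[CH2:8]N21`? It carries an aldehyde group on the carbon beside the nitrogen, with C4 double-bonded to O9, and C8 now bears two hydrogens, the former H9 among them.

The two barriers are taken from the minimum at the reactant end of the path; one level serves throughout, B3LYP-D3(BJ)/def2-SVP, for geometries and harmonic frequencies too; free energies are for an ideal gas at 1 atm, 298.15 K; in this class one molecule passes through the saddle point. To reach a free energy of activation the electronic barrier is corrected for zero-point energy, for thermal enthalpy and, through minus the temperature times its change, for entropy. This step has an electronic barrier of 75.5 kcal/mol; in free energy it stands at 70.9 kcal/mol: a correction of -4.6 kcal/mol. In the 191 steps counted for this class the median correction is -5.2 kcal/mol, four in five from -6.4 kcal/mol to -3.9 kcal/mol; this step's correction lies inside that range. With 5.2 kcal/mol taken off, the electronic barrier met the barrier in free energy within 1.3 kcal/mol in at least four of five counted steps; the same serves for a further step of the class. Tried on this step: 75.5 kcal/mol with 5.2 kcal/mol taken off comes to 70.3 kcal/mol; the calculation gives 70.9 kcal/mol: 0.6 kcal/mol off, inside the margin.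

How often such an estimate holds was counted on some computed cases of the class; for further cases it may hold less often.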